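The step `C[N:7]1C[C@@H]2[C@@H](CN(/C(=N\[H])c3nc4c([nH]3)ccc(F)c4C)C2)C1.[Cl:4][CH2:3]C(NC)=O>>[H]/N=C(/c1nc2c(C)c(F)ccc2[nH]1)N1C[C@@H]2C[N@@+:7](C)([CH2:3]C(=O)NC)C[C@@H]2C1.[Cl-:4]` asks for one new bond, N7-C3, and the loss of one, C3-Cl4. As drawn, the step is an SN2 attack on an alkyl halide by a tertiary amine. In the substrate, N7 is a ring nitrogen of a fused bicyclic amine, bonded to a methyl group and to two ring methylene carbons. The benzimidazole unit and the carbon-nitrogen double bond are attached through the other ring nitrogen, and none of their atoms stands among the bonds that change. In the chloroacetamide, C3 is a methylene carbon that carries Cl4 and the amide carbonyl carbon. In the product, N7 bears four carbon substituents and a formal positive charge, C3 sits between N7 and the carbonyl carbon, and Cl4 stands alone as chloride.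

What does the transition state look like? How long are N7-C3 and C3-Cl4 there? The optimised structure has lengths of 1.99 Å for N7-C3 and 2.33 Å for C3-Cl4 in the transition structure. For comparison, the computation returns a C3-Cl4 separation of 1.79 Å at the start of the path and N7-C3 at 1.51 Å at the product end. What bond orders do the two bonds carry? In what comes next, Wiberg bond orders and charges were computed with GFN2-xTB. The calculation assigns an N7-C3 bond order of 0.38 at the saddle point, next to a C3-Cl4 bond order of 0.48. Which partner supplies charge to the other? The substrate has given up charge at the transition state, and the chloroacetamide has taken up charge at the saddle point.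

One question remains open: how high is the transition state? Throughout, the measure is gas-phase free energy (298 K and 1 atm, low modes after Grimme), from the partners' complex, save where noted. Both energies and geometries come from OrbMol v2, which is a neural network potential. For this step the computation yields a barrier of 30.2 kcal/mol. The path was traced from one initial conformer. The potential was trained to match ωB97M-V with def2-TZVPD.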